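At the reactant end of the path stand the two molecules on the left of the reaction as drawn: `C[C:8]#[N+:5][O-:9].COC[C:7](C)=[S:1]>>COC[C@:7]1(C)[O:9][N:5]=[C:8](C)[S:1]1`. As drawn, from left to right, this step is a 1,3-dipolar cycloaddition of a nitrile oxide to a thiocarbonyl group. In `C[C:8]#[N+:5][O-:9]`, C8 carries a methyl group and is drawn with a triple bond to N5, which bears the positive formal charge; N5 is joined to O9, which bears the negative one. In `COC[C:7](C)=[S:1]`, C7 carries a methyl group and a methoxymethyl group and is drawn with a double bond to S1. The drawing asks for two new bonds: C8-S1 forms at one end of the chain C8, N5, O9, and O9-C7 forms at the other. Each end of that chain of three atoms is thus joined to one end of the carbon-sulfur double bond, so a ring of five atoms closes, made up of C7, O9, N5, C8 and S1. S1-C7 drops to a single bond, and C8-N5 is drawn with a double bond on the right, where neither formal charge remains. On the right, C7 carries four different neighbours: S1, O9, the methyl group and the methoxymethyl group.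

Two conventions apply to the account of the path. By bond order is meant the Wiberg bond order in the IAO basis. The level is B3LYP-D3(BJ)/def2-SVP in the gas phase and the energies are given in electronic energy, unless something else is named; a barrier is counted from the complex of the two partners. How far apart are C8 and S1, and O9 and C7, on the climb? 25% into the stretch of the path in which the bonds change, the electronic energy at B3LYP-D3(BJ)/def2-SVP in the gas phase stands at 7.4 kcal/mol above the complex of the two partners; C8-S1 is 2.60 Å long (bond order 0.15), O9-C7 is 2.38 Å long (0.15). Where does the transition state lie? The transition state comes at 35% of the stretch of the path in which the bonds change. How far have the two forming bonds come at that point? The two forming bonds have made 24% of their change in bond order at the transition state, on average: by that measure (under 40% early, over 60% late) it is early; where it lies on the way, in per cent of the stretch, is another measure. How high is that point? The computed step has a barrier of 8.1 kcal/mol in electronic energy above the complex of the two partners at B3LYP-D3(BJ)/def2-SVP in the gas phase. Beside that value stands a barrier of 9.4 kcal/mol in electronic energy above the complex of the two partners at ωB97M-V/def2-TZVP//B3LYP-D3(BJ)/def2-SVP in the gas phase. The path has a single stage.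

Then the same two pairs of atoms come back into view, C8 with S1 and O9 with C7. 76% into the stretch of the path in which the bonds change, the electronic energy at B3LYP-D3(BJ)/def2-SVP in the gas phase stands at 9.8 kcal/mol below the complex of the two partners; C8-S1 is 2.05 Å long (bond order 0.81), O9-C7 is 1.82 Å long (0.66). At 76% of that stretch the path is not yet at its end: the energy there lies 22.2 kcal/mol above the minimum at the product end of the path. The calculation gives a -32.0 kcal/mol reaction energy in electronic energy between the minima at the two ends of the path at B3LYP-D3(BJ)/def2-SVP in the gas phase. For steps of this kind the more reliable ωB97M-V/def2-TZVP puts the reaction energy about 10 kcal/mol lower than B3LYP-D3(BJ)/def2-SVP does, which would make it about -42 kcal/mol for this step.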